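`C[C:3](Cl)=[C:6]=O.FC(F)(F)C=[C:5]=[O:9]`

Bonds first. Two bonds have to form, C3-C5 and C6-O9. Nothing is cut outright in the drawn structures: C3-C6 drops to a single bond, and C5-O9 drops to a single bond.

Now the atoms that carry this. In `C[C:3](Cl)=[C:6]=O`, C3 bears the methyl group and the chlorine and is double-bonded to C6, the central ketene carbon, which has its own oxygen. In `FC(F)(F)C=[C:5]=[O:9]`, C5 is the central ketene carbon, double-bonded to O9 on one side and to the carbon bearing the trifluoromethyl group on the other. So each molecule brings a two-atom edge: C3 and C6 from one, C5 and O9 from the other.

The product is `C[C@:3]1(Cl)[C:6](=O)[O:9]/[C:5]1=C/C(F)(F)F`. Walk round its four-membered ring: C3 to C5 through the new bond, C5 to O9 through the old double bond, now single, O9 to C6 through the new bond, and C6 back to C3 through the other old double bond, also now single. C3 still holds the methyl group and the chlorine, and C6 still holds its oxygen, now a carbonyl outside the ring. C5 has a double bond out of the ring to the carbon with the trifluoromethyl group. As drawn, C3 is a stereocentre and that outer double bond has a defined geometry.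

The step drawn here, read from left to right, is a [2+2] cycloaddition of two ketenes to a 4-alkylidene beta-lactone (the diketene type).

The saddle point and the minima on both sides were optimised at B3LYP-D3(BJ)/def2-SVP, and every other level in these notes is a single point on those structures. So the questions for later me are plain. How high is the barrier at each level? What does the reaction energy come to at each level? And how far does each single-point barrier stand from the one at the geometry's own level?

The level is B3LYP-D3(BJ)/def2-SVP in the gas phase and the energies are given in electronic energy, unless something else is named; a barrier is counted from the separated molecules. I start from the geometry's own level: the step carries a barrier in electronic energy above the separated molecules at B3LYP-D3(BJ)/def2-SVP in the gas phase that comes to 15.2 kcal/mol. Single points next: the step shows a barrier in electronic energy above the separated molecules at M06-2X/6-31G(d)//B3LYP-D3(BJ)/def2-SVP in the gas phase that comes to 16.4 kcal/mol. Then comes a barrier in electronic energy above the separated molecules at ωB97M-V/def2-TZVP//B3LYP-D3(BJ)/def2-SVP in the gas phase that comes to 18.2 kcal/mol. The third single point yields a barrier in electronic energy above the separated molecules at ωB97X-D/def2-SVP//B3LYP-D3(BJ)/def2-SVP in the gas phase that comes to 18.4 kcal/mol.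

Now the other end of the step, the product set against the two ketenes. The geometry's own level has a reaction energy in electronic energy between the separate, relaxed molecules of the two sides at B3LYP-D3(BJ)/def2-SVP in the gas phase that comes to -34.2 kcal/mol. In the same order of levels as above, next comes a reaction energy in electronic energy between the separate, relaxed molecules of the two sides at M06-2X/6-31G(d)//B3LYP-D3(BJ)/def2-SVP in the gas phase that comes to -39.1 kcal/mol. Then the calculation has a reaction energy in electronic energy between the separate, relaxed molecules of the two sides at ωB97M-V/def2-TZVP//B3LYP-D3(BJ)/def2-SVP in the gas phase that comes to -34.1 kcal/mol. The set closes with a reaction energy in electronic energy between the separate, relaxed molecules of the two sides at ωB97X-D/def2-SVP//B3LYP-D3(BJ)/def2-SVP in the gas phase that comes to -38.4 kcal/mol.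

Back to the barrier, for the shifts, level by level in that same order. Set against B3LYP-D3(BJ)/def2-SVP, M06-2X/6-31G(d)//B3LYP-D3(BJ)/def2-SVP raises the barrier, counted from the separated molecules, by 1.2 kcal/mol, both in electronic energy in the gas phase. Next, set against B3LYP-D3(BJ)/def2-SVP, ωB97M-V/def2-TZVP//B3LYP-D3(BJ)/def2-SVP raises the barrier, counted from the separated molecules, by 3.0 kcal/mol, both in electronic energy in the gas phase. And for the third single point, set against B3LYP-D3(BJ)/def2-SVP, ωB97X-D/def2-SVP//B3LYP-D3(BJ)/def2-SVP raises the barrier, counted from the separated molecules, by 3.2 kcal/mol, both in electronic energy in the gas phase.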